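`[c:7]1(-[n:1]2[c:2](-[c:6]3[c:10]([F:4])ccc[c:11]3[F:8])[c:9](nc2)[Cl:5])c(ccc[cH:3]1)Cl`

The bond C6-C2 is the part that moves: it joins a benzene ring to an imidazole ring in `[c:7]1(-[n:1]2[c:2](-[c:6]3[c:10]([F:4])ccc[c:11]3[F:8])[c:9](nc2)[Cl:5])c(ccc[cH:3]1)Cl`. No bond forms or breaks: this is a rotation about the bond between two aromatic rings, through the plane. The imidazole ring holds C2 beside N1, and each of these atoms carries a benzene ring, which places the two aryl groups on neighbouring ring positions. The ring on N1 is attached through N1-C7 and carries a chlorine on one carbon beside C7, with C3 as the other neighbour of C7. The ring on C2 is attached through C6, and the atoms C10 and C11 lie on either side of C6. A neural network potential named OrbMol v2 provided the energies and coordinates. The atoms flanking the axis come in two pairs, one pair from each ring. Next to the axis, C11 bears a fluorine, C10 bears a fluorine, C9 bears a chlorine and N1 bears an aryl ring. Going through the plane brings C11 past N1 and C10 past C9. The passage has two edges, and each edge sets a substituted carbon of the benzene ring against a neighbour of C2 in the imidazole ring.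

The drawing leaves several matters open. How far do the two rings stand out of one another's plane at the start, and how nearly do they share a plane at the saddle point? Does the axis itself stretch as the rings pass? Does the ring on N1 stay still, or does it give way during the turn? Which contacts tighten on each edge? What does the passage cost in energy, and do the start and the end lie level?

The shape at the three points comes first. At the start the twist of one ring against the other is about 60°, at the saddle point 3°, at the end about 60°. The torsion angle C11-C6-C2-C9 is 180° in the transition structure. C6-C2 is 1.46 Å at the start, 1.49 Å in the transition structure and 1.46 Å at the end. N1-C7 turns as well on the way. On the edge where C11 faces N1, the closest contact at the transition state is F8···C7 at 2.44 Å. Where C10 passes C9, F4···Cl5 closes to 2.64 Å at the transition state. The potential approximates ωB97M-V with def2-TZVPD. The energies follow along the same path. Barriers start from the starting minimum, in gas-phase electronic energy, save where noted. The turn from the start requires a climb of 21.1 kcal/mol in electronic energy to the saddle point and carries a barrier of 21.5 kcal/mol in free energy at 298 K, low modes treated after Grimme. The path was traced from one initial conformer. The end minus the start comes to 0.5 kcal/mol in electronic energy, and the two count as level. In free energy at 298 K, end minus start is 0.4 kcal/mol. One ring is symmetric about the axis in the drawing, so a turn in the opposite sense brings equivalent atoms together; it was not computed.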